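`CC(C)[C:4](=[O:8])[CH2:1][C:2](=[O:7])[O-:6]`

A: Start with the drawing. C1 is a methylene carbon that stands between two carbonyl carbons. On one side sits C2, the carbon of the carboxylate group, which bears O7 and the negatively charged O6. On the other side sits C4, a ketone carbon, which bears O8 and an isopropyl group.

B: Then write the whole step down.

A: Here it is: `CC(C)[C:4](=[O:8])[CH2:1][C:2](=[O:7])[O-:6]>>CC(C)[C:4]([O-:8])=[CH2:1].[C:2](=[O:7])=[O:6]`. As drawn, from left to right, this step is a loss of carbon dioxide from a beta-keto carboxylate.

B: Which bonds change, going by the two sides as drawn?

A: One bond breaks, C2-C1. C1-C4 rises to a double bond, and C4-O8 drops to a single bond. O6-C2 rises to a double bond. The formal negative charge stands on O6 on the left and on O8 on the right, and the neutral fragment on the right has two carbon-oxygen double bonds.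

B: Before any numbers, what did the blind forecast make of the climb?

A: The forecaster reasoned that a single anion would need no proton shuttle. It judged that the continuum would only weakly penalise the move of charge from the carboxylate to the enolate oxygen.

B: And the balance between the two sides?

A: The forecaster thought that the strong bonds of carbon dioxide would compensate for the lost bond. It also expected the enolate to be a less well stabilised anion than the carboxylate. It concluded that the products would lie below the reactant in electronic energy.

B: Now to the calculation. What convention do we count in?

A: Throughout, energies are given in electronic energy at ωB97M-V/def2-TZVP//B3LYP-D3(BJ)/ma-def2-SVP (with p functions on hydrogen) in a conductor-like polarizable continuum model of water and a barrier is counted from the reactant at its lowest located minimum, unless something else is named; the geometries were optimised in that medium too. On that footing the calculation finds a barrier of 24.2 kcal/mol at ωB97M-V/def2-TZVP//B3LYP-D3(BJ)/ma-def2-SVP (with p functions on hydrogen) in a conductor-like polarizable continuum model of water, in electronic energy, above the reactant at its lowest located minimum. The blind forecast of 24.0 kcal/mol for the barrier in electronic energy above the reactant at its lowest located minimum at ωB97M-V/def2-TZVP//B3LYP-D3(BJ)/ma-def2-SVP (with p functions on hydrogen) in a conductor-like polarizable continuum model of water lies 0.2 kcal/mol under the calculated value and counts as a hit.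

B: That is the bare electronic energy. What comes next when the nuclei get their vibrations?

A: With zero-point energy the saddle point stands at a barrier of 21.6 kcal/mol at ωB97M-V/def2-TZVP//B3LYP-D3(BJ)/ma-def2-SVP (with p functions on hydrogen) in a conductor-like polarizable continuum model of water, in electronic energy with zero-point energy, above the reactant at its lowest located minimum. Enthalpy brings a barrier of 21.9 kcal/mol at ωB97M-V/def2-TZVP//B3LYP-D3(BJ)/ma-def2-SVP (with p functions on hydrogen) in a conductor-like polarizable continuum model of water, in enthalpy, above the reactant at its lowest located minimum.

B: And what exactly is the free energy of activation?

A: It is the quantity that fixes the rate of a step at a given temperature: the cost of reaching the saddle point once heat and disorder are both counted.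

B: Its value for this step?

A: The calculation has a barrier of 21.6 kcal/mol at ωB97M-V/def2-TZVP//B3LYP-D3(BJ)/ma-def2-SVP (with p functions on hydrogen) in a conductor-like polarizable continuum model of water, in free energy (harmonic, 1 atm), above the reactant at its lowest located minimum. Treating the low modes differently yields a barrier of 21.4 kcal/mol at ωB97M-V/def2-TZVP//B3LYP-D3(BJ)/ma-def2-SVP (with p functions on hydrogen) in a conductor-like polarizable continuum model of water, in free energy (low modes after Grimme, 1 atm), above the reactant at its lowest located minimum. A change of standard state on that treatment yields a barrier of 21.4 kcal/mol at ωB97M-V/def2-TZVP//B3LYP-D3(BJ)/ma-def2-SVP (with p functions on hydrogen) in a conductor-like polarizable continuum model of water, in free energy (low modes after Grimme, 1 M), above the reactant at its lowest located minimum. The harmonic treatment at that standard state comes to a barrier of 21.6 kcal/mol at ωB97M-V/def2-TZVP//B3LYP-D3(BJ)/ma-def2-SVP (with p functions on hydrogen) in a conductor-like polarizable continuum model of water, in free energy (harmonic, 1 M), above the reactant at its lowest located minimum.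

B: Is there another place to start the count?

A: The minimum at the reactant end of the path is a starting point of its own, and from there the calculation reports a barrier of 24.2 kcal/mol at ωB97M-V/def2-TZVP//B3LYP-D3(BJ)/ma-def2-SVP (with p functions on hydrogen) in a conductor-like polarizable continuum model of water, in electronic energy, above the minimum at the reactant end of the path.

B: Where does the step lead?

A: The blind forecast of -3.0 kcal/mol for the reaction energy in electronic energy between the separate, relaxed molecules of the two sides at ωB97M-V/def2-TZVP//B3LYP-D3(BJ)/ma-def2-SVP (with p functions on hydrogen) in a conductor-like polarizable continuum model of water lies 27.9 kcal/mol under the calculated value. The path ends at a reaction energy of 22.2 kcal/mol at ωB97M-V/def2-TZVP//B3LYP-D3(BJ)/ma-def2-SVP (with p functions on hydrogen) in a conductor-like polarizable continuum model of water, in electronic energy, between the minima at the two ends of the path. The same two minima show a reaction energy of 24.9 kcal/mol at B3LYP-D3(BJ)/ma-def2-SVP (with p functions on hydrogen) in a conductor-like polarizable continuum model of water, in electronic energy, between the minima at the two ends of the path. The separate molecules show a reaction energy of 24.9 kcal/mol at ωB97M-V/def2-TZVP//B3LYP-D3(BJ)/ma-def2-SVP (with p functions on hydrogen) in a conductor-like polarizable continuum model of water, in electronic energy, between the separate, relaxed molecules of the two sides.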